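`O=[S:2]1(=O)[CH2:3][CH:8]=[CH:1][C@H:7]1Br>>O=[S:2]=O.Br/[CH:7]=[CH:1]\[CH:8]=[CH2:3]`

`O=[S:2]1(=O)[CH2:3][CH:8]=[CH:1][C@@H:7]1c1cccc(F)c1>>O=[S:2]=O.Fc1cccc(/[CH:7]=[CH:1]\[CH:8]=[CH2:3])c1`

The two reactions drawn here belong to one class: read from left to right, each is a cheletropic loss of sulfur dioxide from a 3-sulfolene to a diene.

The one change between the two structures sits on C7: the bromo member has a bromine atom there, and the 3-fluorophenyl member has a benzene ring bonded through one of its carbons, with the fluorine meta to that carbon. Everything else in the two starting materials is drawn alike. Each is a five-membered ring holding one sulfur and four carbons. Starting at S2, which carries two oxygens, you walk to the methylene carbon C3, then to C8 and C1, which share the ring double bond, then to C7, which carries one hydrogen and the changed group, and so back to S2.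

In both members, two bonds break, C3-S2 and C7-S2, and none forms between atoms that were apart. C3-C8 rises to a double bond, C1-C7 rises to a double bond, and C8-C1 drops to a single bond. The changed group therefore stands directly on a reacting atom, C7, whose bond to sulfur breaks. Its own bond to C7 stays intact.

Both members give sulfur dioxide, made up of S2 and its two oxygens. The other product is an open diene chain running C7, C1, C8, C3, with C3 as the methylene end and the bromine or the 3-fluorophenyl group on C7 at the far end.

All barriers here are electronic energies in the gas phase; the energies at both levels rest on the geometries optimised at B3LYP-D3(BJ)/def2-SVP; either member's barrier starts from the reactant at its lowest located minimum; at 1.0 kcal/mol or less a gap counts as too close to call.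

At M06-2X/def2-TZVP one finds a barrier of 33.8 kcal/mol for the bromo member and of 31.9 kcal/mol for the 3-fluorophenyl member; the 3-fluorophenyl member's is the lower by 1.9 kcal/mol.

The bromo member comes to a barrier of 36.3 kcal/mol at ωB97M-V/def2-TZVP, the 3-fluorophenyl member to one of 34.7 kcal/mol; the 3-fluorophenyl member's is the lower by 1.6 kcal/mol.

The change from M06-2X/def2-TZVP to ωB97M-V/def2-TZVP moves the bromo member's barrier by +2.5 kcal/mol and the 3-fluorophenyl member's by +2.8 kcal/mol; the 3-fluorophenyl member's barrier less the bromo member's makes a gap of -1.9 kcal/mol before the change and of -1.6 kcal/mol after, a move of 0.3 kcal/mol.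

With 397 pairs of 293 reactions of this class counted, a single barrier moves by a median of 2.1 kcal/mol, the gap of a pair by a median of 0.2 kcal/mol, signs left aside; eight of ten gaps keep within 0.4 kcal/mol; counted over the 240 pairs whose gap is called at M06-2X/def2-TZVP: the same order at ωB97M-V/def2-TZVP in 227, the other order in none, too close to call in 13; this pair is one of those counted.

As for a further pair of this class, the gap at M06-2X/def2-TZVP carries over to ωB97M-V/def2-TZVP as it is, within 0.4 kcal/mol in eight cases of ten; the barriers themselves move at least twice as far: 2.1 kcal/mol in the median against 0.2 kcal/mol; these numbers leave aside how near either level comes to the truth.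

This pair's gap moves by 0.3 kcal/mol, within the 0.4 kcal/mol that eight of ten keep; the 3-fluorophenyl member has the lower barrier at M06-2X/def2-TZVP and at ωB97M-V/def2-TZVP alike: the order holds.

How often such an estimate holds was counted on some computed cases of the class; for further cases it may hold less often.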